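How high is the barrier for this ring? I turn to the drawing. `COc1ccc([NH:1][C:4](=S)[N:9]2[CH2:6][CH2:2][O:5][C@@H:3]([C:7]3=CCCN(C)C3)[CH2:8]2)cc1` I trace the ring first: C6, C2, O5, C3, C8, N9, and back to C6. N9 carries the thiocarbonyl carbon C4. C4 also carries sulfur and an amino group, and that amino group holds a methoxyphenyl ring. C3 carries C7, which belongs to a second ring with a methylated nitrogen. C7 sits at one end of the double bond in that second ring. Every bond stays in place. The step is a morpholine ring moving out of its chair. The moving part is exactly that ring of atoms. The chair is the one in which C7 on C3 is equatorial. The ring begins as a chair and finishes as a boat-like form. I want one thing settled before any figures, and that is where they come from. The structures and energies are those of a neural network potential, OrbMol v2.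

The forecaster saw only the drawing and the motion, and reasoned that this ring was softer than an all-carbon ring of the same size. O5 carried no hydrogens, and its short bonds to C2 and C3 brought weak torsional terms, so eclipsing there looked cheap. N9 was held nearly planar by strong delocalisation into the thiocarbonyl group, which already reduced the ring torsion around it, and the crossing seemed to pay mainly for eclipsing along carbon-carbon bonds such as C6-C2. Against this, the forecaster weighed the sulfur and the aryl-bearing amino group pressing on the hydrogens of C6 and C8, contacts that might force the thiourea plane to rotate and give up a little conjugation. The substituent C7 on C3 was judged able to stay pseudo-equatorial, adding only a modest penalty from crowding near C8 on the way through the transition region. The methoxyphenyl group was taken for a remote spectator, and the amino hydrogen was given no strong new interaction. The forecaster settled on a barrier slightly below that of cyclohexane, with substituent strain partly offsetting the softening from the heteroatoms.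

Now I read the calculation. The barrier comes first, then the ends of the step, then the ring and N9. Barriers start from the starting form, as gas-phase electronic energy. The computation returns a saddle point 5.1 kcal/mol above the start. The barrier is that of one initial conformer. On the barrier the forecaster said 9.5 kcal/mol, which is 4.4 kcal/mol too high. I note the standard behind these figures. The potential aims to copy ωB97M-V with def2-TZVPD. I compare the two ends of the step. End minus start comes to 0.8 kcal/mol, and the two count as level. I put the ring itself on the scale. In the chair the total pucker of the ring is 0.55 Å, at the saddle point 0.58 Å, in the boat-like form 0.71 Å. The forecast spent its worry on the thiourea plane, and I go there next. The angle sum at N9 reads 360° at the transition state, against about 360° in the chair and about 360° in the boat-like form. At the saddle point the tilt about C4-N9, counted from flat, comes to about 5°. One limit remains on what I have here. The step stops short of the other chair, which was left out.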